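Let us draw the step on the board and stay with it for a while: `N#C[C:8]1=[C:9](C2OCCO2)[C@H:2]2O[C@@H:4]1[CH:7]=[CH:6]2>>N#C[C:8]#[C:9]C1OCCO1.o1[cH:2][cH:6][cH:7][cH:4]1`.

The forecaster reasoned that this bicycle should split along its two bridging carbon-carbon bonds and should release furan and an alkyne. As drawn, from left to right, this step is a retro-Diels-Alder loss of an alkyne from a 7-oxanorbornadiene to a furan.

Let us read the drawing before anything else. An oxygen atom bridges C2 and C4. C8 carries the cyano group and C9 carries the dioxolane ring, and these two carbons share a double bond. A second double bond joins C6 and C7. C2-C9 and C4-C8 break, and C8-C9 ends up as a triple bond in the drawn product. What leaves is the cyano alkyne with its dioxolane ring; what stays behind is the furan ring, made of C2, C6, C7, C4 and the oxygen.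

How high should this climb be? The forecaster judged that this bicycle should fall apart with some ease, and it reasoned that the barrier should stay beneath that of simple carbocyclic relatives. The cyano group on C8 was thought to lower the barrier a little, and the acetal on C9 was expected to be electronically neutral.

On the two bonds, the forecaster argued that the cyano group should make C8 the more electron-accepting end. It reasoned that charge should gather toward C8, so that C4-C8 should be the more stretched bond and C2-C9 the shorter one. The forecaster pictured both bonds roughly midway between intact and broken, with the furan ring partly formed. It concluded that the transition state should sit centrally on the path.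

Now the calculation. The optimised reactant has C2-C9 at 1.55 Å at the reactant end of the path and C4-C8 at 1.57 Å. Moving across to the saddle point, we find a single imaginary frequency of 386i cm-1. In that structure we write down C2-C9 at 1.92 Å at the transition state. The forecast of 2.12 Å for C2-C9 came out 0.20 Å too long. For the bond to the cyano-bearing carbon, the same structure has C4-C8 at 2.47 Å. The forecast of 2.27 Å for C4-C8 came out 0.20 Å too short.

Let us now take a second measure. Charges are IAO charges and bond orders are Wiberg bond orders in the IAO basis, at B3LYP-D3(BJ)/def2-SVP. On the board we now add a C2-C9 bond order of 0.50 at the transition state and a C4-C8 bond order of 0.24. Set as progress, C2-C9 stands at 48% of its change in bond order, and C4-C8 stands at 74% of its change in bond order. On average the two breaking bonds stand at 61% of their change in bond order, and the calculation assigns a synchronicity of 0.78 at the transition state. The blind forecast that the transition state would be central does not hold: the saddle point is late.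

Turning to the sequence of the two bonds, along the path C2-C9 lags behind C4-C8. Over the whole path, the path runs in one stage. In the motion across the saddle point, of the stretching of the two breaking bonds in the imaginary mode, C2-C9 makes up 70%.

What about the bonds that stay? Around the ring that ends as furan, the transition state carries a C2-C6 bond order of 1.25 at the transition state, a C7-C4 bond order of 1.37 and a C6-C7 bond order of 1.52. The pair of carbons that ends as the triple bond shows a C8-C9 bond order of 2.20.

We can also look at the two carbons bound to the bridging oxygen. In the reactant they carry a charge of 0.08 e on C2 at the reactant end of the path and a charge of 0.09 e on C4. At the saddle point we have a charge of 0.06 e on C2 at the transition state and a charge of 0.08 e on C4.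

Now the height of the climb, and for that we fix our convention: the level is ωB97M-V/def2-TZVP//B3LYP-D3(BJ)/def2-SVP in the gas phase and the energies are given in electronic energy, unless something else is named; a barrier is counted from the minimum at the reactant end of the path. The step as a whole carries a reaction energy in electronic energy between the minima at the two ends of the path at ωB97M-V/def2-TZVP//B3LYP-D3(BJ)/def2-SVP in the gas phase that comes to 17.0 kcal/mol.

What does the medium do to the climb? Going from the gas phase to the SMD (solvation model based on density) continuum model of acetonitrile at B3LYP-D3(BJ)/def2-SVP, in electronic energy, moves the barrier, counted from the reactant at its lowest located minimum, by 0.4 kcal/mol, which counts as about the same. On the next line of the board, going from the gas phase to the SMD (solvation model based on density) continuum model of toluene at B3LYP-D3(BJ)/def2-SVP, in electronic energy, moves the barrier, counted from the reactant at its lowest located minimum, by 0.2 kcal/mol, which counts as about the same.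

Last comes the dependence on the method, with everything written on one line: with the saddle point and the minima on both sides kept as optimised at B3LYP-D3(BJ)/def2-SVP, the barrier in electronic energy above the minimum at the reactant end of the path in the gas phase comes to 30.9 kcal/mol at B3LYP-D3(BJ)/def2-SVP, 31.9 kcal/mol at B3LYP-D3(BJ)/6-31G(d), 29.7 kcal/mol at B3LYP-D3(BJ)/def2-TZVP, 36.7 kcal/mol at M06-2X/6-31G(d) and 39.6 kcal/mol at ωB97M-V/def2-TZVP. The blind forecast of 32.0 kcal/mol for the barrier in electronic energy above the minimum at the reactant end of the path at ωB97M-V/def2-TZVP//B3LYP-D3(BJ)/def2-SVP in the gas phase came out 7.6 kcal/mol too low.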